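`CCCCC[S@@H+:6][SiH2-:2]`

Start with the drawing: a straight pentyl chain sits on sulfur S6, which also carries the hydrogen H6 and the silicon Si2, and Si2 carries two hydrogens of its own. As drawn, the reaction is `CCCCC[S@@H+:6][SiH2-:2]>>CCCCC[S:6][SiH3:2]`. As drawn, from left to right, this step is a shift of a hydrogen from sulfur to silicon in the Lewis adduct of a silylene with a single thiol molecule, the second half of the insertion into the S-H bond, computed in the gas phase. The reactant is one molecule with formal charges on neighbouring atoms: plus on S6, minus on Si2. Three bonds and that minus charge leave a lone pair on Si2. The atoms at work are S6, Si2 and H6. H6 stands one bond from S6 and two bonds from Si2. The S6-H6 bond breaks and the Si2-H6 bond forms, in the same step. The product is neutral: Si2 now bears three hydrogens, the former H6 among them, and S6 bears just the pentyl chain and Si2. The class here is one where one molecule passes through the saddle point; the barriers stand above the reactant at its lowest located minimum, and B3LYP-D3(BJ)/def2-SVP supplied energies, geometries and harmonic frequencies, for an ideal gas at 298.15 K and 1 atm. From electronic to Gibbs free energy a barrier adds three changes: zero-point energy, thermal enthalpy, and entropy times minus the temperature. This step has an electronic barrier of 16.4 kcal/mol; in free energy it stands at 14.0 kcal/mol: a correction of -2.4 kcal/mol. -0.1 kcal/mol is the entropy term by itself: translation and nearly all rotation of the single molecule carry through to the saddle point unchanged. The corrections of 141 counted steps of the class have a median of -2.2 kcal/mol; four fifths lie from -2.8 kcal/mol to -1.7 kcal/mol; the step told here lies inside that range. Expect a further step's barrier in free energy to be its electronic barrier less 2.2 kcal/mol, with a margin of 0.6 kcal/mol, as in at least four of five counted steps of the class. Here: 16.4 kcal/mol less 2.2 kcal/mol leaves 14.2 kcal/mol, against 14.0 kcal/mol computed: 0.2 kcal/mol apart, inside the margin.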